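The two reactants are `[CH3:9][C:5]#[CH:2]` and `[CH:3]#[CH:1]`. In the former, a methyl carbon C9 sits on C5, and C5 is joined by a triple bond to the terminal carbon C2, which bears one hydrogen. In the latter, C1 and C3 are joined by a triple bond and each carries a single hydrogen. The product is `[CH2:3]=[CH:1][CH:2]=[C:5]=[CH2:9]`. Reading the two sides against each other gives the list of changes. H9 leaves the methyl group, so C9-H9 breaks. The same hydrogen ends up on the other molecule, where C3-H9 forms. The two carbon skeletons are joined where C2-C1 forms. Around these three events the multiple bonds are redrawn: C9-C5 rises to a double bond, the triple bond C2-C5 is drawn as a double bond in the product, and so is the triple bond C1-C3. The atoms C9, C5, C2, C1, C3 and H9 all take part, and at the saddle point the reacting atoms form a ring of six atoms. No other group stands on any of these atoms; every remaining substituent is a hydrogen.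

How high is the barrier of this hydrogen shift with carbon-carbon coupling, and how does the number move when the energies are evaluated with other functionals and another basis set? A convention is needed before any energy appears: barriers are counted from the separated molecules; unless something else is named they are given in electronic energy, in the gas phase, at B3LYP-D3(BJ)/def2-SVP. With the geometry's own method the calculation gives a barrier of 26.5 kcal/mol in electronic energy above the separated molecules at B3LYP-D3(BJ)/def2-SVP in the gas phase. The neighbouring method in name keeps the functional and the basis set: going from B3LYP-D3(BJ)/def2-SVP to B3LYP/def2-SVP//B3LYP-D3(BJ)/def2-SVP, in electronic energy in the gas phase, raises the barrier, counted from the separated molecules, by 4.2 kcal/mol. The calculation then gives a barrier of 30.6 kcal/mol in electronic energy above the separated molecules at B3LYP/def2-SVP//B3LYP-D3(BJ)/def2-SVP in the gas phase. Next comes another functional with another basis set, for which the calculation gives a barrier of 34.2 kcal/mol in electronic energy above the separated molecules at M06-2X/def2-TZVP//B3LYP-D3(BJ)/def2-SVP in the gas phase. Against the starting value, going from B3LYP-D3(BJ)/def2-SVP to M06-2X/def2-TZVP//B3LYP-D3(BJ)/def2-SVP, in electronic energy in the gas phase, raises the barrier, counted from the separated molecules, by 7.7 kcal/mol. The remaining functional shares that basis set, and the calculation gives a barrier of 34.4 kcal/mol in electronic energy above the separated molecules at ωB97M-V/def2-TZVP//B3LYP-D3(BJ)/def2-SVP in the gas phase. For this step, going from B3LYP-D3(BJ)/def2-SVP to ωB97M-V/def2-TZVP//B3LYP-D3(BJ)/def2-SVP, in electronic energy in the gas phase, raises the barrier, counted from the separated molecules, by 7.9 kcal/mol.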